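On seeing `c1coc([C@@H:1]([CH:3]=[CH2:9])[S:8][C:2]#[N:7])n1>>c1coc(/[CH:1]=[CH:3]\[CH2:9][N:7]=[C:2]=[S:8])n1`, the forecaster thought at once of the oxazole ring on C1.

Which atoms change partners? On the left, S8 is bonded to C1, and the cyano group is bonded to S8 through C2. C3 and C9 make up the vinyl end on C1. On the right, N7 is bonded to C9, C2 links N7 to S8 by double bonds in place of the N7-C2 triple bond and the C2-S8 single bond, and the former C3-C9 double bond lies between C1 and C3, next to the oxazole ring. S8-C1 breaks and N7-C9 forms. The reacting atoms C1, C3, C9, N7, C2 and S8 form a ring of six atoms at the transition state. As drawn, from left to right, this step is a [3,3]-sigmatropic rearrangement of an allylic cyanate or thiocyanate to an isocyanate or isothiocyanate.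

How high should the barrier be? The forecaster reasoned that conjugation with the heterocycle would stabilize the positive character developing at C1 and the double bond emerging there. It reasoned that the new alkene of the product would be conjugated with the ring, and that the step should be clearly downhill. The forecaster expected a barrier noticeably below that of an allylic thiocyanate without such a substituent.

How long should the two changing bonds be at the saddle point? The forecaster judged sulfur to be a soft and good leaving group. It reasoned that the bond to a secondary benzylic-type carbon would stretch readily. The transition state should be loose, and its breaking bond should stand well beyond the forming one. The forecaster judged nitrogen to be the harder and less polarizable partner. Its bond to the unsubstituted terminal carbon C9 should form at a somewhat shorter but still long distance.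

What look should the transition state have as a whole? The forecaster concluded that a downhill step with a far-advanced breaking bond and a partly made forming bond would have a central transition state overall.

What lies between the two ends of the step in energy? Here the level is M06-2X/def2-TZVP//B3LYP-D3(BJ)/def2-SVP in the gas phase, energies are told in electronic energy and a barrier is measured from the reactant at its lowest located minimum, save where something else is named. The two ends are separated by a -14.2 kcal/mol reaction energy at M06-2X/def2-TZVP//B3LYP-D3(BJ)/def2-SVP in the gas phase, in electronic energy, between the reactant and the product, each at its lowest located minimum.

Does a surrounding continuum move the barrier? Going from the gas phase to the SMD (solvation model based on density) continuum model of acetonitrile at B3LYP-D3(BJ)/def2-SVP, in electronic energy, moves the barrier, counted from the reactant at its lowest located minimum, by 0.8 kcal/mol: the two values count as about the same. Going from the gas phase to a conductor-like polarizable continuum model of toluene at B3LYP-D3(BJ)/def2-SVP, in electronic energy, moves the barrier, counted from the reactant at its lowest located minimum, by 0.3 kcal/mol: the two values count as about the same.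

How high is the barrier itself? Keeping the structures of the saddle point and of the minima on both sides as B3LYP-D3(BJ)/def2-SVP gave them, the barrier in electronic energy above the reactant at its lowest located minimum in the gas phase is 10.9 kcal/mol at B3LYP-D3(BJ)/def2-SVP, 11.5 kcal/mol at B3LYP-D3(BJ)/def2-TZVP, 19.9 kcal/mol at M06-2X/6-311+G(d,p), 19.1 kcal/mol at M06-2X/6-31G(d) and 20.3 kcal/mol at M06-2X/def2-TZVP. The blind forecast of 22.0 kcal/mol for the barrier in electronic energy above the reactant at its lowest located minimum at M06-2X/def2-TZVP//B3LYP-D3(BJ)/def2-SVP in the gas phase proved 1.7 kcal/mol too high, which counts as a hit.

What are the lengths in the computed structures? For the new bond, the end point of the path is N7-C9 at 1.44 Å at the product end of the path. The saddle point shows N7-C9 at 2.28 Å at the transition state. The forecast of 2.30 Å for N7-C9 proved 0.02 Å too long, which counts as a hit. Next comes S8-C1 at 1.91 Å at the reactant end of the path. The same saddle point shows S8-C1 at 2.64 Å at the transition state. The forecast of 2.55 Å for S8-C1 proved 0.09 Å too short, which counts as a hit.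

What do the bonds of the ring look like at that point? By bond order is meant the Wiberg bond order in the IAO basis, by charge the IAO charge, at B3LYP-D3(BJ)/def2-SVP. The path runs in one stage. The saddle point carries an N7-C9 bond order of 0.23 at the transition state and an S8-C1 bond order of 0.29. Around the ring it also has a C2-S8 bond order of 1.47 and a C1-C3 bond order of 1.41. Beside them stand an N7-C2 bond order of 2.46 and a C3-C9 bond order of 1.51.

What happens to the charges on the two ends of the thiocyanate unit? Sulfur starts with 0.22 e on S8 at the reactant end of the path and then has -0.02 e on S8 at the transition state. Nitrogen starts with -0.22 e on N7 at the reactant end of the path and then has -0.29 e on N7 at the transition state.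

How far along the path does the saddle point stand? N7-C9 has made 23% of its change in bond order, while S8-C1 has made 67% of its change in bond order. On average the two forming and breaking bonds stand at 45% of their change in bond order. At the transition state, N7-C9 is less advanced than S8-C1. The blind forecast that the transition state would be central holds: the transition state is central.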